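The bonds to be made and broken stand in the labels of `CC(C)(C)/[C:9]([CH:2]=[CH2:8])=[CH:7]/[C:1](C)=[C:5]=O>>CC(C)(C)[C:9]1=[CH:2][CH2:8][C:5](=O)[C:1](C)=[CH:7]1`. C5 is the ketene carbon that carries the oxygen, and C8 is the methylene end of the vinyl group on C9. Reading along the chain, C5, C1, C7, C9, C2 and C8 lie in a row, so joining the two ends closes a ring. C5-C8 forms, and that is the one new bond; no bond is drawn as broken outright. The double bonds move along the chain: C5-C1 drops to a single bond, C7-C9 drops to a single bond and C2-C8 drops to a single bond, while C1-C7 rises to a double bond and C9-C2 rises to a double bond. The carbon-oxygen double bond stays on C5. The product `CC1=CC(C(C)(C)C)=CCC1=O` is a six-membered ring carrying a ketone, a methyl group and a tert-butyl group.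

The step drawn here, read from left to right, is a six-electron ring closure of a dienylketene to a cyclohexa-2,4-dienone.

As a synthetic chemist I have three plain questions about this step. How high is the barrier? Where does the count start? Does the figure move with the method or with the solvent?

What follows is electronic energy at ωB97M-V/def2-TZVP on geometries from B3LYP-D3(BJ)/def2-SVP in the gas phase wherever nothing else is named, with each barrier counted from the reactant at its lowest located minimum. The step needs a 10.2 kcal/mol barrier in electronic energy above the reactant at its lowest located minimum at ωB97M-V/def2-TZVP//B3LYP-D3(BJ)/def2-SVP in the gas phase.

Now the starting point. One molecule goes in, so no pair of partners has to be brought together. The path still has a reactant end of its own, and a count can start there too. Counted that way, the step shows a 10.2 kcal/mol barrier in electronic energy above the minimum at the reactant end of the path at ωB97M-V/def2-TZVP//B3LYP-D3(BJ)/def2-SVP in the gas phase.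

Next, the method, with the structures left untouched. The barrier in electronic energy above the reactant at its lowest located minimum in the gas phase, always with the saddle point and the minima on both sides as optimised at B3LYP-D3(BJ)/def2-SVP, comes to 6.4 kcal/mol at B3LYP-D3(BJ)/def2-SVP, 9.1 kcal/mol at M06-2X/6-31G(d), 5.5 kcal/mol at PBE0-D3(BJ)/def2-SVP and 10.2 kcal/mol at ωB97M-V/def2-TZVP. Two of these can be held against the method that produced the geometries. Set against B3LYP-D3(BJ)/def2-SVP, M06-2X/6-31G(d)//B3LYP-D3(BJ)/def2-SVP raises the barrier, counted from the reactant at its lowest located minimum, by 2.7 kcal/mol, both in electronic energy in the gas phase. Set against B3LYP-D3(BJ)/def2-SVP, PBE0-D3(BJ)/def2-SVP//B3LYP-D3(BJ)/def2-SVP moves the barrier, counted from the reactant at its lowest located minimum, by 0.9 kcal/mol, which counts as about the same, both in electronic energy in the gas phase.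

Solvent comes last, with two continuum models for each of two solvents. Going from the gas phase to a conductor-like polarizable continuum model of toluene at B3LYP-D3(BJ)/def2-SVP, in electronic energy, moves the barrier, counted from the reactant at its lowest located minimum, by 0.3 kcal/mol, which counts as about the same. With the second model of that solvent, going from the gas phase to the SMD (solvation model based on density) continuum model of toluene at B3LYP-D3(BJ)/def2-SVP, in electronic energy, moves the barrier, counted from the reactant at its lowest located minimum, by 0.4 kcal/mol, which counts as about the same. Turning to the other solvent, going from the gas phase to a conductor-like polarizable continuum model of acetonitrile at B3LYP-D3(BJ)/def2-SVP, in electronic energy, moves the barrier, counted from the reactant at its lowest located minimum, by 0.6 kcal/mol, which counts as about the same. With its second model, going from the gas phase to the SMD (solvation model based on density) continuum model of acetonitrile at B3LYP-D3(BJ)/def2-SVP, in electronic energy, moves the barrier, counted from the reactant at its lowest located minimum, by 0.7 kcal/mol, which counts as about the same.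

Where does the step lead? The ring closes with a reaction energy of -35.6 kcal/mol in electronic energy between the minima at the two ends of the path at B3LYP-D3(BJ)/def2-SVP in the gas phase. The path ends on a reaction energy of -35.4 kcal/mol in electronic energy between the minima at the two ends of the path at ωB97M-V/def2-TZVP//B3LYP-D3(BJ)/def2-SVP in the gas phase.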